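`CN(C)C(=O)[CH2:2][CH2:5][S@@:8](C)=[O:6]`

Begin at the reactant end of the path, with the whole molecule in hand and H2 still on C2. The left side of the drawing is that molecule, and the right side holds its two fragments: `CN(C)C(=O)[CH2:2][CH2:5][S@@:8](C)=[O:6]>>CN(C)C(=O)[CH:2]=[CH2:5].C[S:8][OH:6]`.

The step drawn here, read from left to right, is a sulfoxide syn elimination.

Read the chain on the left from the carbonyl carbon outward. That carbon belongs to the dimethylamide group and is bonded to C2. C2 carries H2 and is bonded to C5, and C5 is bonded to S8. S8 carries a methyl group and O6. On the right, the former H2 sits on O6, O6 stays on S8, and S8 keeps its methyl group. C2 and C5 stand in a separate molecule that still holds the dimethylamide group. So the drawing asks for three changes among the forming and breaking bonds: H2-C2 breaks, H2-O6 forms, and C5-S8 breaks. C2-C5 rises to a double bond, and S8-O6 drops to a single bond.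

Now for heights and bond orders along the path. Throughout, the level is B3LYP-D3(BJ)/def2-SVP in the gas phase and the energies are given in electronic energy, unless something else is named; a barrier is counted from the minimum at the reactant end of the path. For the bonds, the bond orders are of Wiberg's kind, in the IAO basis. How high is the transition state for this step? The calculation finds a barrier in electronic energy above the minimum at the reactant end of the path at B3LYP-D3(BJ)/def2-SVP in the gas phase that comes to 18.0 kcal/mol. Beside it stands a barrier in electronic energy above the minimum at the reactant end of the path at ωB97M-V/def2-TZVP//B3LYP-D3(BJ)/def2-SVP in the gas phase that comes to 27.4 kcal/mol.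

Where on the way does that transition state lie? The transition state comes at 30% of the stretch of the path in which the bonds change. How much of the bond change is done there? The three forming and breaking bonds have made 49% of their change in bond order at the transition state, on average: by that measure (under 40% early, over 60% late) it is central; where it lies on the way, in per cent of the stretch, is another measure.

The path runs in one stage. Do the two bonds at H2 change together, or one after the other? Along the path H2-C2 and H2-O6 change together. And how do they stand against C5-S8 at the transition state? At the transition state, H2-O6 is further along than C5-S8, and at the transition state, H2-C2 is further along than C5-S8.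

Follow H2 on from the transition state, and keep C5-S8 in view. 50% into the stretch of the path in which the bonds change, the electronic energy at B3LYP-D3(BJ)/def2-SVP in the gas phase stands at 13.1 kcal/mol above the minimum at the reactant end of the path; H2-O6 is 1.01 Å long (bond order 0.73), H2-C2 is 1.77 Å long (0.13), C5-S8 is 2.38 Å long (0.33). Then turn to S8 and C5 once more. 97% into that stretch the energy stands at 6.3 kcal/mol; H2-O6 is 0.98 Å long (bond order 0.81), H2-C2 is 2.03 Å long (0.05), C5-S8 is 2.89 Å long (0.10). For the step as a whole, the calculation has a 4.5 kcal/mol reaction energy in electronic energy between the minima at the two ends of the path at B3LYP-D3(BJ)/def2-SVP in the gas phase. Oxidised sulfur needs a larger basis than def2-SVP. On the same geometries the more reliable ωB97M-V/def2-TZVP gives this step a reaction energy of +14.4 kcal/mol.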